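`COC(OC)[C:8]1=[CH:9][C@@H:4]2[CH:11]=[CH:6][C@H:5]1[CH2:10][CH2:3]2>>COC(OC)[c:8]1[cH:9][cH:4][cH:11][cH:6][cH:5]1.[CH2:10]=[CH2:3]`

`N#Cc1ccc([C:8]2=[CH:9][C@@H:4]3[CH:11]=[CH:6][C@H:5]2[CH2:10][CH2:3]3)cc1>>N#Cc1ccc(-[c:8]2[cH:9][cH:4][cH:11][cH:6][cH:5]2)cc1.[CH2:10]=[CH2:3]`

Taken from left to right as drawn, each of the two reactions is a retro-Diels-Alder loss of an alkene from a bicyclooctadiene to an arene.

Single change between the two: the group on C8, a dimethoxymethyl group in the dimethoxymethyl member and a 4-cyanophenyl group in the 4-cyanophenyl member. Left-hand side, each member: one bicyclic molecule with bridgeheads C4 and C5, joined by three two-carbon bridges. These are C9-C8 and C6-C11, each drawn double, and the saturated C10-C3. Right-hand side, each member: two molecules. One is a benzene ring built from C8, C9, C4, C11, C6 and C5, still carrying the group; the other is ethene, built from C10 and C3.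

Bond changes, the same for both members: C4-C3 and C5-C10 break. C10-C3 rises to a double bond. C4-C9, C4-C11, C8-C5 and C5-C6, drawn single on the left, gain double-bond character as bonds of the new ring. C9-C8 and C6-C11, drawn double on the left, are ring bonds on the right.

Where the group sits: C8 is itself an atom whose bonds change, through C9-C8 and C8-C5. It is also next to C5, one end of the breaking C5-C10. C4, one end of the breaking C4-C3, is further off, with C9 between it and C8. On the right the group stands on C8 of the ring, and the ethene carries none.

The structures of reactants and products were optimised once, at B3LYP-D3(BJ)/def2-SVP, and both levels use them; either member's reaction energy is a difference between the separate, relaxed molecules of the two sides: right-hand side less left-hand side; a difference of 1.0 kcal/mol or less is too close to call; above that, the lower reaction energy is the more negative or less positive one; only the level changes; the reaction energies stay electronic and in the gas phase.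

The dimethoxymethyl member's reaction energy at B3LYP-D3(BJ)/def2-SVP amounts to -2.7 kcal/mol, the 4-cyanophenyl member's to -1.5 kcal/mol: a difference of 1.2 kcal/mol, and the dimethoxymethyl member lies lower.

Taken at ωB97M-V/def2-TZVP, the reaction energy is 1.4 kcal/mol in the dimethoxymethyl member's case and 1.8 kcal/mol in the 4-cyanophenyl member's: a difference of 0.4 kcal/mol, too close to call.

The 4-cyanophenyl member's reaction energy less the dimethoxymethyl member's equals the energy of an exchange on paper, in which the 4-cyanophenyl member's reaction runs forwards and the dimethoxymethyl member's backwards.

The dimethoxymethyl member's reaction energy shifts by +4.1 kcal/mol between B3LYP-D3(BJ)/def2-SVP and ωB97M-V/def2-TZVP; the 4-cyanophenyl member's shifts by +3.3 kcal/mol; with its sign, the difference is +1.2 kcal/mol before and +0.4 kcal/mol after the change, 0.8 kcal/mol apart.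

For this class the count runs over 130 pairs, which draw on 110 reactions: the median shift of a reaction energy is 4.4 kcal/mol in size, the median change of a difference 0.3 kcal/mol; eight in ten differences change by 0.8 kcal/mol or less; of 70 pairs with a lower member at B3LYP-D3(BJ)/def2-SVP, that member is still the lower at ωB97M-V/def2-TZVP in 57, the other one in none, and the call is too close in 13; this pair was itself counted for the class.

Looking ahead to the next pair of this class, carry the difference at B3LYP-D3(BJ)/def2-SVP over unchanged; eight times out of ten the difference at ωB97M-V/def2-TZVP lies within 0.8 kcal/mol of that; in 57 of the 70 ranked pairs the lower member stays the same; a difference changes by 0.3 kcal/mol in the median, a reaction energy on its own shifts by 4.4 kcal/mol: at least twice as much; the 0.8 kcal/mol reflects how the differences scatter, not how accurate either level is.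

For this pair the rule is off by 0.8 kcal/mol, a miss within the 0.8 kcal/mol that covers eight pairs in ten; the dimethoxymethyl member lies lower at B3LYP-D3(BJ)/def2-SVP, while at ωB97M-V/def2-TZVP no lower member can be named.

How often such an estimate holds was counted on some computed cases of the class; for further cases it may hold less often.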